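The forecaster could see the drawn structures and the list of bonds that change, and nothing of the geometry or the energies at the saddle point. The reactant is `CC(C)[C:5](=O)[C:2](C)(N)[CH3:7]`. Its products are `C[C:2](N)=[CH2:7]` and `CC(C)[CH:5]=O`. Read off the drawing, C5 is the carbonyl carbon and carries the isopropyl group. C2 is the neighbouring carbon, and it carries the amino group, one methyl group and the methyl carbon C7 with H7 on it. Between reactant and products C2-C5 breaks, C7-H7 breaks, C5-H7 forms, and C2-C7 rises to a double bond. The reacting atoms C7, H7, C5 and C2 form a ring of four atoms at the transition state.

From this the forecaster reasoned that a hydrogen shift within so small a ring, joined to the loss of a carbon-carbon bond, should be costly. It thought the amino group on C2 would help by feeding electrons toward C2 as the bond to C5 lengthens, and it expected this help to take only a limited amount off the barrier. The forecaster pictured the transfer of H7 to the carbonyl carbon as something like a hydride shift. It reasoned that the products should lie above the reactant, since a strong carbon-carbon bond is given up. The forecaster concluded that the transition state would therefore be late. It expected H7 to sit closer to C5 than to C7, with the bond from C7 to H7 stretched beyond its normal length.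

The energies are electronic energies at B3LYP-D3/TZVP in the gas phase, each side as the set optimised it, each molecule on its own: the energies and the saddle point come from the RGD1 data set, which assigned the saddle point to this reaction with a trained classifier and reports no path followed from it at a DFT level. Ours are the bond orders (Wiberg, IAO basis) and the IAO charges, at B3LYP-D3(BJ)/def2-SVP on the set's geometries.

The place of the hydrogen in the four-atom ring comes up at once. On the side of the carbonyl carbon, the optimised saddle point has a C5-H7 distance of 1.25 Å at the transition state. The forecast of 1.35 Å for C5-H7 is 0.10 Å longer than the calculated value and counts as a hit. On the side of the methyl carbon it shows a C7-H7 distance of 1.53 Å. For this bond, the forecast of 1.50 Å for C7-H7 is 0.03 Å shorter than the calculated value and counts as a hit.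

The carbon-carbon bond that breaks is the third side of the ring, and the geometry has a C2-C5 distance of 1.86 Å. The bond orders tell how much of each bond is there: C5-H7 with a bond order of 0.56, C7-H7 with a bond order of 0.29 and C2-C5 with a bond order of 0.54. The fourth side of the ring is C2-C7 with a bond order of 1.14. As shares of the whole change, C5-H7 has made 62% of its change in bond order, and C7-H7 has made 70% of its change in bond order. For the carbon-carbon bond, C2-C5 has made 41% of its change in bond order. Set against the two bonds to hydrogen, at the transition state, C5-H7 is further along than C2-C5, and C7-H7 is further along than C2-C5 at the transition state. On average the three forming and breaking bonds stand at 58% of their change in bond order at the transition state. On the look of the saddle point as a whole, the blind forecast that the transition state would be late does not hold: the transition state is central.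

Now the energies. The two products stand at a reaction energy of 21.3 kcal/mol. For the back reaction of enamine and aldehyde there is a reverse barrier above the separate products that comes to 57.8 kcal/mol. In the forward direction the calculation finds a barrier of 79.1 kcal/mol above the reactant. Here the blind forecast of 58.0 kcal/mol for the barrier lies 21.1 kcal/mol under the calculated value.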